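`c1ccc(C[C@@H]2C[C@@H:2]3[CH:9]=[N:1][C@H:8]2[N:6]=[N:7]3)cc1>>c1ccc(C[C@@H]2C[CH:2]=[CH:9][N:1]=[CH:8]2)cc1.[N:7]#[N:6]`

`C1C[C@H:8]2[N:6]=[N:7][C@@H:2]1[CH:9]=[N:1]2>>C1C[CH:8]=[N:1][CH:9]=[CH:2]1.[N:7]#[N:6]`

One class holds both reactions shown: taken from left to right as drawn, either one is a retro-Diels-Alder loss of dinitrogen from the bridged adduct of an azine and an alkene or allene.

The single change between the two structures is one substituent: the benzyl member carries a benzyl group on a ring carbon where the hydrogen member carries a hydrogen atom. On the left-hand side, each member is one bridged molecule. Its bridgeheads C2 and C8 are linked through N7 and N6, through C9 and N1, and through two saturated ring carbons. On the right-hand side, each member stands as two molecules: a six-membered ring holding one nitrogen, and dinitrogen.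

The bonds C2-N7 and N6-C8 break, and these two links to the nitrogen pair are gone on the right. No new bond appears between atoms that are unbonded on the left. C2-C9 rises to a double bond, C8-N1 rises to a double bond, and N1-C9 drops to a single bond. N7-N6, drawn double on the left, is the triple bond of dinitrogen on the right.

The benzyl group stands on none of the atoms whose bonds change. Its ring carbon is bonded to C8 on both sides, so the group sits next to C8, and the other ring neighbour of that carbon is a methylene carbon attached to C2. In the hydrogen member, the ring carbon next to C8 is a plain methylene carbon.

The four numbers rest on the structures optimised at B3LYP-D3(BJ)/def2-SVP, on which the harmonic frequencies are computed at the same level; reaction energies are ranked with their signs, the more negative being the lower, and not ranked at 1.0 kcal/mol or less apart; both reaction energies are defined alike: the difference between the separate, relaxed molecules of the two sides, with the left-hand side subtracted; neither the level nor the medium changes: each number is a reaction energy at B3LYP-D3(BJ)/def2-SVP in the gas phase; free energy is meant at 298.15 K, with each molecule as an ideal gas at 1 atm; one molecule ends as two in both reactions: translation and rotation are gained at the cost of vibration, a gain of entropy that the free energy counts and the electronic energy does not.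

Taken in electronic energy, the reaction energy is -29.1 kcal/mol in the benzyl member's case and -30.2 kcal/mol in the hydrogen member's; the hydrogen member's reaction energy is the lower of the two, by 1.1 kcal/mol.

In free energy the benzyl member shows a reaction energy of -44.8 kcal/mol, the hydrogen member one of -45.6 kcal/mol, 0.8 kcal/mol from each other: no lower member is named.

On paper, the hydrogen member's reaction forwards and the benzyl member's backwards add up to an exchange, whose energy is the hydrogen member's reaction energy less the benzyl member's.

Between electronic energy and free energy the shifts in reaction energy are -15.7 kcal/mol for the benzyl member, -15.4 kcal/mol for the hydrogen member; the difference between the two changes by 0.3 kcal/mol, from -1.1 kcal/mol to -0.8 kcal/mol.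

Within the class (416 counted pairs from 385 reactions), signs aside, the median is 15.3 kcal/mol for a reaction energy's shift and 0.2 kcal/mol for a difference's change, and 0.4 kcal/mol bounds the change in eight pairs out of ten; a lower member can be named in electronic energy in 191 pairs: in free energy the same member is lower in 174, the other in none, and the call is too close in 17; this pair is one of the pairs counted for the class.

For a pair of the class that was not counted, take the difference in free energy to be its value in electronic energy: within 0.4 kcal/mol of that value eight times out of ten; of the 191 ranked pairs the ranking survives in 174; for a single reaction energy the median shift is 15.3 kcal/mol: at least twice a difference's 0.2 kcal/mol; whether the harmonic treatment is right in itself, these counts do not say.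

For this pair the rule is off by 0.3 kcal/mol, a miss within the 0.4 kcal/mol that covers eight pairs in ten; the hydrogen member lies lower in electronic energy, while in free energy no lower member can be named.

How often such an estimate holds was counted on some computed cases of the class; for further cases it may hold less often.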